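A forecaster working blind could see two structures and the bonds that change between them, and it could see no number from the calculation. The step as drawn is `[BH3-:4][NH3+:8].Cc1ccc([N:2]=[CH2:1])cc1>>[BH2:4][NH2:8].Cc1ccc([NH:2][CH3:1])cc1`. The step drawn here, read from left to right, is a transfer of two hydrogens from an amine borane to an imine. Partner A is `[BH3-:4][NH3+:8]`, which bears H4, B4, H8 and N8, and partner B is `[CH2:1]=[N:2]c1ccc(C)cc1`, which bears C1 and N2. The drawing alone settles which atoms are involved. B4 and N8 are bonded to each other and carry formal charges of opposite sign, B4 negative and N8 positive. C1 is a terminal methylene carbon doubly bonded to N2, and N2 carries a para-methylphenyl ring. H8 passes from N8 to N2, and H4 passes from B4 to C1. H8-N2 and H4-C1 form, H8-N8 and B4-H4 break, and C1-N2 drops to a single bond.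

The forecaster reasoned that H4 would move to C1 as a hydride and that H8 would move to N2 as a proton. The forecaster pictured both hydrogens moving in one cyclic transition state. It assumed that the opposite partial charges on these hydrogens would assist the transfer. A polar match between the partners should lower the barrier against a purely hydrocarbon acceptor, and a carbonyl acceptor should give a lower barrier still. The forecaster judged that the terminal methylene carbon would add little to the barrier. The forecaster argued that the para-methylphenyl ring would make C1 more electrophilic and N2 a weaker base. B4-H4 should therefore be stretched considerably, while H8-N8 should be lengthened less. The forecaster concluded with one figure for the barrier above the reactant complex and one length for each of these two bonds. It pictured a transition state midway between reactant and product.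

Turning to the calculation, what follows is electronic energy at ωB97M-V/def2-TZVP on geometries from B3LYP-D3(BJ)/def2-SVP in the gas phase wherever nothing else is named, with each barrier counted from the complex of the two partners. The shape of the path comes into view at once: the path has a single stage. For the overall change the computed value is a -29.5 kcal/mol reaction energy in electronic energy between the minima at the two ends of the path at ωB97M-V/def2-TZVP//B3LYP-D3(BJ)/def2-SVP in the gas phase. As to the height of the saddle point, with the saddle point and the minima on both sides kept as optimised at B3LYP-D3(BJ)/def2-SVP, the barrier in electronic energy above the complex of the two partners in the gas phase comes to 14.2 kcal/mol at B3LYP-D3(BJ)/def2-SVP, 19.1 kcal/mol at B3LYP/6-31G(d), 16.2 kcal/mol at B3LYP-D3(BJ)/def2-TZVP, 16.0 kcal/mol at M06-2X/def2-TZVP and 18.6 kcal/mol at ωB97M-V/def2-TZVP. The blind forecast of 20.0 kcal/mol for the barrier in electronic energy above the complex of the two partners at ωB97M-V/def2-TZVP//B3LYP-D3(BJ)/def2-SVP in the gas phase lies 1.4 kcal/mol over the calculated value and counts as a hit.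

The geometry opens with the nitrogen of partner A, where the optimised structures have H8-N8 measuring 1.04 Å at the reactant end of the path and H8-N8 measuring 1.18 Å at the transition state. The forecast of 1.18 Å for H8-N8 is exactly the calculated value and counts as a hit. The hydrogen on boron comes next, with B4-H4 measuring 1.23 Å at the reactant end of the path and B4-H4 measuring 1.39 Å at the transition state. The forecast of 1.40 Å for B4-H4 is 0.01 Å longer than the calculated value and counts as a hit. On the receiving atoms of partner B the saddle point has H8-N2 measuring 1.43 Å and H4-C1 measuring 1.41 Å. The finished bonds appear as H8-N2 measuring 1.01 Å at the product end of the path and H4-C1 measuring 1.10 Å.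

Next comes the energy of reaching these geometries. The electronic distortion energy of partner A at B3LYP-D3(BJ)/def2-SVP in the gas phase, 23.5 kcal/mol, is larger than that of partner B, 9.9 kcal/mol. Set beside these distortions stands an electronic interaction energy of -32.5 kcal/mol between the two distorted partners at the transition state at B3LYP-D3(BJ)/def2-SVP in the gas phase. On the frontier orbitals of the two partners, the gap from the HOMO of partner A to the LUMO of partner B at B3LYP-D3(BJ)/def2-SVP, 6.2 eV, and the gap from the HOMO of partner B to the LUMO of partner A at B3LYP-D3(BJ)/def2-SVP, 6.3 eV, are about the same.

The electronic description of the saddle point needs a convention: by bond order is meant the Wiberg bond order in the IAO basis, by charge the IAO charge, at B3LYP-D3(BJ)/def2-SVP. Across the two partners, partner A has given up 0.20 e of charge at the transition state, and partner B has taken up 0.20 e of charge at the transition state. Atom by atom, the migrating hydride position goes from -0.05 e on H4 at the reactant end of the path to 0.04 e on H4 at the transition state. The imine nitrogen goes from -0.24 e on N2 at the reactant end of the path to -0.38 e on N2 at the transition state.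

The bonds that break carry an H8-N8 bond order of 0.57 and a B4-H4 bond order of 0.52. The bonds that form carry an H8-N2 bond order of 0.32 and an H4-C1 bond order of 0.42. Between the heavy atoms the calculation has a C1-N2 bond order of 1.39 and a B4-N8 bond order of 0.92. How far each bond has come is a separate question from its bond order. H8-N8 stands at 29% of its change in bond order, and H8-N2 stands at 27% of its change in bond order. B4-H4 stands at 47% of its change in bond order, and H4-C1 stands at 44% of its change in bond order. The computed structure has a synchronicity of 0.84 at the transition state. On average the four forming and breaking bonds stand at 37% of their change in bond order at the transition state. The blind forecast that the transition state would be central does not hold: the transition state is early.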